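Look first at which groups sit on the reacting atoms in this reaction: `Cl/[CH:7]=[CH:5]/[CH:4]=[CH2:1].N#C[C:2]#[C:9]C#N>>N#C[C:2]1=[C:9](C#N)[C@H:7](Cl)[CH:5]=[CH:4][CH2:1]1`. What do you find at the two ends of the four-carbon chain? C7 carries a chlorine and one hydrogen, while C1 is a methylene end with two hydrogens. Next to those ends stand C5 and C4, with one hydrogen each. As drawn, the chlorine and C4 lie on opposite sides of the C5-C7 double bond. Now take the second molecule. Its carbons C2 and C9 share a triple bond, and each of them bears a cyano group. The step drawn here, read from left to right, is a Diels-Alder reaction with an alkyne as the dienophile.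

So which bonds change? Two bonds form: C1-C2 joins the methylene end to one alkyne carbon, and C7-C9 joins the chlorine-bearing carbon to the other. In the diene, C1-C4 drops to a single bond, C5-C7 drops to a single bond, and C4-C5 rises to a double bond. In the alkyne, C2-C9 drops to a double bond. What happens to the chlorine and the two cyano groups? Each stays on the carbon that carried it. At the saddle point, the reacting atoms form a ring of six atoms.

And what is new in the product? It has a six-membered carbon ring. Within that ring, C1 is a methylene group, C7 bears the chlorine and a hydrogen with its configuration drawn, and C2 and C9 each bear a cyano group on their shared double bond.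

The geometries come from B3LYP-D3(BJ)/def2-SVP; the barriers, electronic energies in the gas phase, count from the separated molecules. 11.5 kcal/mol at B3LYP-D3(BJ)/def2-SVP, 17.1 kcal/mol at ωB97M-V/def2-TZVP: this step's barrier moves by +5.6 kcal/mol between the two. The class's own record, 78 steps computed alike: a median move of +5.5 kcal/mol, eight of ten from +3.9 kcal/mol to +7.8 kcal/mol: this step lies inside that span. What to allow for on a next step of this class computed alike: 2.3 kcal/mol around the barrier at B3LYP-D3(BJ)/def2-SVP with the class's median added, as in eight of ten or more of these steps. This step's own sum, 17.0 kcal/mol, misses its barrier at ωB97M-V/def2-TZVP by 0.1 kcal/mol: within the allowance; taken as it is, the barrier at B3LYP-D3(BJ)/def2-SVP misses that at ωB97M-V/def2-TZVP by 5.6 kcal/mol; this step is one of the 78 steps counted.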